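A: Begin with what the forecaster could see. It had the open chain `O/[CH:2]=[CH:4]\[N:7]=[CH:1]\O`, the bicyclic product `O[CH:2]1[N:7]2[CH:4]1[CH:1]2O`, the list of bonds that change, and the method and medium. It had no energy, no length and no bond order.

B: And the drawn structures by themselves tell what?

A: In the chain, C2 and C4 share a double bond, C4 is joined to N7, and N7 and C1 share a double bond. C2 and C1 each carry a hydroxyl group. In the product C1-C4 forms and C2-N7 forms. The product then has two three-membered rings that share the edge between C4 and N7.

B: How did the forecaster get from there to a barrier?

A: The forecaster reasoned that two small fused rings would make the product much costlier in energy than the chain. It reasoned that the closure should lack good orbital overlap, so the saddle point would carry open-shell character and would sit high. The forecaster thought the two hydroxyl groups might give some push-pull relief, but it thought that this would leave the nature of the closure unchanged.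

B: And the look of the saddle point?

A: The forecaster argued that a product so high in energy should pull the transition state toward itself, so it expected a late one. The forecaster expected C1-C4 to be the shorter of the two new contacts there. It reasoned that the nitrogen lone pair and the loss of the imine double bond would delay C2-N7.

B: Then take the geometry before anything else. What does the optimised saddle point have between C1 and C4?

A: The reacting atoms form a ring of four atoms, and in it the optimised structure has a C1-C4 distance of 1.54 Å at the transition state. The forecast of 2.05 Å for C1-C4 came out 0.51 Å too long.

B: What is that distance once the ring is closed?

A: The closed bicycle has a C1-C4 distance of 1.48 Å at the product end of the path.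

B: And the contact from carbon to nitrogen?

A: At the saddle point the calculation finds a C2-N7 distance of 2.25 Å at the transition state. On this second contact, the forecast of 2.20 Å for C2-N7 came out 0.05 Å too short, which counts as a hit.

B: Lengths are one measure. How far have the bonds come by bond order?

A: A word on definitions: the bond orders are of Wiberg's kind, in the IAO basis and the charges are IAO charges, at B3LYP-D3(BJ)/def2-SVP. By that measure C1-C4 stands at 84% of its change in bond order at the transition state, while C2-N7 stands at 34% of its change in bond order.

B: And the two old double bonds?

A: Computed there are a C2-C4 bond order of 1.30 and a C1-N7 bond order of 1.18.

B: Do the charges move?

A: Take N7, which has a charge of -0.35 e on N7 at the reactant end of the path and a charge of -0.48 e on N7 at the transition state. For C2 the pair is a charge of 0.01 e on C2 at the reactant end of the path and a charge of 0.20 e on C2 at the transition state.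

B: Where along the path does all this place the saddle point?

A: On average the two forming bonds stand at 59% of their change in bond order. As to position, the blind forecast that the transition state would be late does not hold: the saddle point is central.

B: Is there any intermediate stop between chain and bicycle?

A: In the calculation the path has a single stage.

B: Now the energies. By which convention?

A: For these, what follows is electronic energy at ωB97M-V/def2-TZVP on geometries from B3LYP-D3(BJ)/def2-SVP in the gas phase wherever nothing else is named, with each barrier counted from the minimum at the reactant end of the path. The product side comes out with a 32.0 kcal/mol reaction energy in electronic energy between the minima at the two ends of the path at ωB97M-V/def2-TZVP//B3LYP-D3(BJ)/def2-SVP in the gas phase.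

B: And how high is the climb?

A: The saddle point stands for a 71.6 kcal/mol barrier in electronic energy above the minimum at the reactant end of the path at ωB97M-V/def2-TZVP//B3LYP-D3(BJ)/def2-SVP in the gas phase. The blind forecast of 48.0 kcal/mol for the barrier in electronic energy above the minimum at the reactant end of the path at ωB97M-V/def2-TZVP//B3LYP-D3(BJ)/def2-SVP in the gas phase came out 23.6 kcal/mol too low.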